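The forecaster thought first of a cycloaddition in which a linear three-atom unit adds across a ring double bond. Before going through its reasoning, I want the structures pinned down for later. The whole step is `Br[C:8]#[N+:9][O-:5].O=C1CCC[C:3](Cl)=[CH:2]1>>O=C1CCC[C@@:3]2(Cl)[O:5][N:9]=[C:8](Br)[C@@H:2]12`. To fix the names: partner A is `[O-:5][N+:9]#[C:8]Br`, which bears O5, C8 and N9, and partner B is `O=C1[CH:2]=[C:3](Cl)CCC1`, which bears C2 and C3. Read off the drawing, C8 carries the bromine, C3 carries the chlorine and two ring connections, and C2 sits next to the ketone carbon. C8-C2 forms and O5-C3 forms, so a new ring closes onto the six-membered ring of partner B. C2-C3 drops to a single bond, and C8-N9 goes from a triple to a double bond.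

Now the reasoning from the structures alone. The forecaster argued that no bond is broken outright. It reasoned that the cost would lie in bending the three-atom unit and in pyramidalizing the two alkene carbons. The forecaster judged the bromine to be of small electronic effect, and it expected the two halogens and the ring substitution to push the barrier up somewhat. The forecaster pictured C8 as the more polarizable end, which should bond to the less substituted C2. It expected the oxygen end to close onto the chlorinated C3 at a greater distance, and it thought carbon-oxygen bond formation intrinsically slower in this kind of addition. The step should release a lot of energy, so the forecaster expected the transition state to sit early on the path.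

On to the computed geometry. The reacting atoms form a ring of five atoms at the saddle point, and along the path the bonds change in one stage. The optimised saddle point has C8-C2 at 2.18 Å at the transition state. The forecast of 2.18 Å for C8-C2 was exactly right, which counts as a hit. For reference, the finished ring has C8-C2 at 1.51 Å at the product end of the path. The other new contact comes out as O5-C3 at 2.34 Å at the transition state. For the oxygen end, the forecast of 2.48 Å for O5-C3 was 0.14 Å too long, which counts as a hit. That bond ends as O5-C3 at 1.42 Å at the product end of the path.

How far along are the bonds? A note on definitions: charges are IAO charges and bond orders are Wiberg bond orders in the IAO basis, at B3LYP-D3(BJ)/def2-SVP. In the calculation, C8-C2 has covered 30% of the way to its product bond order at the transition state, and O5-C3 has covered 22% of the way to its product bond order. Also worth writing down: on average the two forming bonds stand at 26% of their change in bond order. Regarding the place of the saddle point on the path, the blind forecast that the transition state would be early holds: the saddle point is early.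

Energies come next, and the convention needs stating once: barriers are counted from the separated molecules; unless something else is named they are given in electronic energy with zero-point energy, in the gas phase, at ωB97M-V/def2-TZVP//B3LYP-D3(BJ)/def2-SVP. The split into distortion and interaction is useful to keep: the 18.1 kcal/mol of electronic energy to distort partner A, the 6.2 kcal/mol of electronic energy to distort partner B and the electronic interaction energy of -17.0 kcal/mol between them add up to the barrier of 7.3 kcal/mol in electronic energy above the separated molecules at B3LYP-D3(BJ)/def2-SVP in the gas phase. The overall step shows a reaction energy of -51.3 kcal/mol in electronic energy with zero-point energy between the separate, relaxed molecules of the two sides at ωB97M-V/def2-TZVP//B3LYP-D3(BJ)/def2-SVP in the gas phase. What I want to remember for the climb is a barrier of 12.4 kcal/mol in electronic energy with zero-point energy above the separated molecules at ωB97M-V/def2-TZVP//B3LYP-D3(BJ)/def2-SVP in the gas phase. The blind forecast of 14.0 kcal/mol for the barrier in electronic energy with zero-point energy above the separated molecules at ωB97M-V/def2-TZVP//B3LYP-D3(BJ)/def2-SVP in the gas phase was 1.6 kcal/mol too high, which counts as a hit.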